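The forecaster had what a chemist has at the start of a project: the drawn structures, the list of bonds that change, the level, the medium and the question. It had no number from the calculation: no energy, no length, no bond order. The drawing is this: `CC[N+:2](=[CH2:6])[O-:3].CO/[CH:7]=[CH:8]/C#N>>CC[N:2]1[CH2:6][C@H:7](OC)[C@@H:8](C#N)[O:3]1`. As drawn, from left to right, this step is a 1,3-dipolar cycloaddition of a nitrone to an alkene. Partner A is `[CH2:6]=[N+:2]([O-:3])CC`, which bears N2, O3 and C6, and partner B is `CO/[CH:7]=[CH:8]/C#N`, which bears C7 and C8.

Start with what the drawing itself tells. In partner A, N2 carries a formal positive charge and an ethyl group, O3 carries a formal negative charge, and C6 is a bare methylene end joined to N2 by a double bond. In partner B, C7 carries the methoxy group and C8 carries the cyano group, and the two carbons are joined by a double bond. On the product side C6 is bonded to C7 and O3 is bonded to C8, so a new ring of five atoms has closed: N2, C6, C7, C8 and O3. Partner A brings three of these atoms and partner B brings two. Two bonds form, C6-C7 and O3-C8. C6-N2 drops to a single bond and C7-C8 drops to a single bond. In the product N2 is neutral and still carries its ethyl group, and O3 is neutral and bonded to both N2 and C8. The methoxy and cyano groups stay where they were, each on its own ring carbon.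

The forecaster reasoned that the methoxy group would donate into C7 and that the cyano group would withdraw from C8. It concluded that C7 would have the stronger electrophilic character of the pair and that C8 would be the more electron-rich end. It mistakenly thought that partner A would be nucleophilic at carbon and electrophilic at oxygen, whereas in a nitrone the oxygen is the nucleophilic end and the carbon the electrophilic one. To the forecaster, the joining of C6 to C7 and of O3 to C8 would suit the tendencies it had assumed, and it inferred that C6 reaching toward C7 would be the main interaction. The forecaster expected C6-C7 to be the more advanced bond at the transition state and somewhat short for a forming carbon-carbon bond. It expected O3-C8 to trail and to stay long. On the same mistaken premise, the forecaster judged the electronic pairing to be favourable, and it reasoned from that to a figure for the barrier. It judged that bond formation would be intermediate overall, and it concluded that the transition state would be central.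

Now the calculation, beginning with the height of the climb. Unless something else is named, barriers are counted from the separated molecules and given in electronic energy, in the gas phase, at ωB97M-V/def2-TZVP//B3LYP-D3(BJ)/def2-SVP. A first figure comes to an 11.4 kcal/mol barrier at B3LYP-D3(BJ)/def2-SVP in the gas phase, in electronic energy, above the separated molecules. The main figure is a 17.2 kcal/mol barrier at ωB97M-V/def2-TZVP//B3LYP-D3(BJ)/def2-SVP in the gas phase, in electronic energy, above the separated molecules. The blind forecast of 13.0 kcal/mol for the barrier in electronic energy above the separated molecules at ωB97M-V/def2-TZVP//B3LYP-D3(BJ)/def2-SVP in the gas phase came out 4.2 kcal/mol too low.

Next, the two partners at the saddle point. The electronic distortion energy of partner A at B3LYP-D3(BJ)/def2-SVP in the gas phase, 12.9 kcal/mol, is smaller than that of partner B, 18.0 kcal/mol. Their contact there comes with an electronic interaction energy of -19.4 kcal/mol between the two distorted partners at the transition state at B3LYP-D3(BJ)/def2-SVP in the gas phase. The frontier orbitals are the next thing to look at. The gap from the HOMO of partner B to the LUMO of partner A at B3LYP-D3(BJ)/def2-SVP, 6.1 eV, is larger than the gap from the HOMO of partner A to the LUMO of partner B at B3LYP-D3(BJ)/def2-SVP, 5.1 eV. For the step from start to finish the calculation has a -25.3 kcal/mol reaction energy at ωB97M-V/def2-TZVP//B3LYP-D3(BJ)/def2-SVP in the gas phase, in electronic energy, between the separate, relaxed molecules of the two sides.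

Back to the saddle point itself. It carries a single imaginary frequency of 471i cm-1, and the path runs in one stage. C6-C7 makes up 91% of the stretching of the two forming bonds in the imaginary mode, and O3-C8 makes up 9% of the stretching of the two forming bonds in the imaginary mode.

Then the geometry, one new bond at a time. The optimised structure has C6-C7 measuring 2.00 Å at the transition state. The forecast of 2.15 Å for C6-C7 came out 0.15 Å too long, which counts as a hit. On the oxygen side the structure has O3-C8 measuring 2.32 Å. The forecast of 2.35 Å for O3-C8 came out 0.03 Å too long, which counts as a hit. For scale, the finished ring has C6-C7 measuring 1.54 Å at the product end of the path and O3-C8 measuring 1.44 Å.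

How far the bonds have come is the remaining question. By bond order is meant the Wiberg bond order in the IAO basis, by charge the IAO charge, at B3LYP-D3(BJ)/def2-SVP. The forming pair stands at C6-C7 with a bond order of 0.47 at the transition state and O3-C8 with a bond order of 0.26. Among the bonds of the starting molecules, the calculation has C6-N2 with a bond order of 1.31, C7-C8 with a bond order of 1.40 and N2-O3 with a bond order of 1.30. Between the partners, partner A has given up 0.11 e of charge at the transition state, and partner B has taken up 0.11 e of charge at the transition state. C6-C7 stands at 49% of its change in bond order at the transition state, and O3-C8 stands at 27% of its change in bond order. The two forming bonds have made 38% of their change in bond order on average, with a synchronicity of 0.71 at the transition state. The blind forecast that the transition state would be central does not hold: the saddle point is early.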